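Bonds to make and break, read from `N#Cc1cc[c:4]([N+:6]#[C-:8])cc1>>N#Cc1cc[c:4]([C:8]#[N:6])cc1`: C4-C8 forms and C4-N6 breaks. The step drawn here, read from left to right, is a rearrangement of an isocyanide to a nitrile. On the left stands a six-membered benzene ring with two groups on opposite ring carbons. One is a cyano group, tied to the ring through its carbon. The other is an isocyano group, tied to the ring carbon C4 through its nitrogen, N6. That nitrogen carries a formal plus charge and has a triple bond to C8, the end atom of the group, which carries a formal minus charge. The two ring neighbours of C4 are carbons, and each bears a hydrogen. On the right stands a benzene ring with two cyano groups on opposite ring carbons, and the molecule has no formal charges. C4 is bonded to C8 here, and N6 is the end atom, with C8 as its one partner. The two molecules are isomers, with the same count of each atom. The comparison is of electronic energies in the gas phase; a reaction energy is the difference between the reactant and the product, each at its lowest located minimum; one set of geometries, optimised at B3LYP-D3(BJ)/def2-SVP, serves both levels. From B3LYP-D3(BJ)/def2-SVP to ωB97M-V/def2-TZVP this step's reaction energy goes from -18.8 kcal/mol to -19.1 kcal/mol; the shift is -0.3 kcal/mol. Within the class, over 192 counted steps, the shift has a median of -0.5 kcal/mol, eight of ten from -0.6 kcal/mol to -0.3 kcal/mol; among those counted, this step lies at the upper end of that span. With a further step of this class in hand, its reaction energy at B3LYP-D3(BJ)/def2-SVP less 0.5 kcal/mol stands for the one at ωB97M-V/def2-TZVP, with a margin of 0.2 kcal/mol, as far as that span reaches from the median; such a margin covers the move from one level to the other and says nothing of the error left at the second. This step by the rule: -18.8 kcal/mol less 0.5 kcal/mol comes to -19.3 kcal/mol, where ωB97M-V/def2-TZVP gives -19.1 kcal/mol; 0.2 kcal/mol apart, inside the margin.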